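Two bonds are at stake in `COc1ccccc1[C:2]([CH2:9][CH2:6][CH:4]=[CH2:8])=[CH2:1]>>COc1ccccc1[C:2](=[CH2:9])[CH2:1][CH2:8][CH:4]=[CH2:6]`: C8-C1 forms and C6-C9 breaks. C1 and C8 are the two methylene ends that meet, while C9 and C6 are the two methylene carbons that part. In the same step C2-C1 drops to a single bond, C9-C2 rises to a double bond, C8-C4 drops to a single bond and C4-C6 rises to a double bond. C2 bears the aryl ring, whose methoxy group stands on the ring carbon next to the one bonded to C2.

The step drawn here, read from left to right, is a Cope rearrangement. The molecules on the two sides of this step are the same, though atoms have changed places: the step is degenerate.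

Where do the structures of the step come from? The saddle point and the minima on both sides were optimised at B3LYP-D3(BJ)/def2-SVP in the gas phase, and each other level in this text is a single point on those geometries. At the saddle point the reacting atoms form a ring of six atoms, lying roughly as in the boat form of cyclohexane.

How high is that saddle point, what separates the two ends of the step, and how far do these numbers differ from level to level? The geometry's own level comes before the rest. Unless the sentence names something else, read every energy as electronic energy at B3LYP-D3(BJ)/def2-SVP in the gas phase and every barrier as measured from the reactant at its lowest located minimum. The calculation places the step at a barrier of 39.5 kcal/mol in electronic energy above the reactant at its lowest located minimum at B3LYP-D3(BJ)/def2-SVP in the gas phase. The two ends of the step show a 0.0 kcal/mol reaction energy in electronic energy between the reactant and the product, each at its lowest located minimum at B3LYP-D3(BJ)/def2-SVP in the gas phase.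

Staying with this functional, what does a second basis set give? On those geometries the step has a barrier of 38.9 kcal/mol in electronic energy above the reactant at its lowest located minimum at B3LYP-D3(BJ)/def2-TZVP//B3LYP-D3(BJ)/def2-SVP in the gas phase. For the two ends the result is a 0.0 kcal/mol reaction energy in electronic energy between the reactant and the product, each at its lowest located minimum at B3LYP-D3(BJ)/def2-TZVP//B3LYP-D3(BJ)/def2-SVP in the gas phase. From B3LYP-D3(BJ)/def2-SVP to B3LYP-D3(BJ)/def2-TZVP//B3LYP-D3(BJ)/def2-SVP the barrier, counted from the reactant at its lowest located minimum, moves by 0.6 kcal/mol: the two values count as about the same; both barriers are in electronic energy in the gas phase.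

What does a further basis set give, with the dispersion term gone from the name of the level? On the same geometries the step has a barrier of 41.6 kcal/mol in electronic energy above the reactant at its lowest located minimum at B3LYP/6-31G(d)//B3LYP-D3(BJ)/def2-SVP in the gas phase. Reactant and product stand at a 0.0 kcal/mol reaction energy in electronic energy between the reactant and the product, each at its lowest located minimum at B3LYP/6-31G(d)//B3LYP-D3(BJ)/def2-SVP in the gas phase. From B3LYP-D3(BJ)/def2-SVP to B3LYP/6-31G(d)//B3LYP-D3(BJ)/def2-SVP the barrier, counted from the reactant at its lowest located minimum, rises by 2.1 kcal/mol; both barriers are in electronic energy in the gas phase.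

What does another functional give? Computed on the same geometries, the step has a barrier of 46.5 kcal/mol in electronic energy above the reactant at its lowest located minimum at ωB97X-D/6-311+G(d,p)//B3LYP-D3(BJ)/def2-SVP in the gas phase. Its two ends show a 0.0 kcal/mol reaction energy in electronic energy between the reactant and the product, each at its lowest located minimum at ωB97X-D/6-311+G(d,p)//B3LYP-D3(BJ)/def2-SVP in the gas phase. From B3LYP-D3(BJ)/def2-SVP to ωB97X-D/6-311+G(d,p)//B3LYP-D3(BJ)/def2-SVP the barrier, counted from the reactant at its lowest located minimum, rises by 7.0 kcal/mol; both barriers are in electronic energy in the gas phase.

And what does that functional give with a second basis set? On those geometries the step has a barrier of 46.4 kcal/mol in electronic energy above the reactant at its lowest located minimum at ωB97X-D/def2-TZVP//B3LYP-D3(BJ)/def2-SVP in the gas phase. For the ends the calculation has a 0.0 kcal/mol reaction energy in electronic energy between the reactant and the product, each at its lowest located minimum at ωB97X-D/def2-TZVP//B3LYP-D3(BJ)/def2-SVP in the gas phase. From B3LYP-D3(BJ)/def2-SVP to ωB97X-D/def2-TZVP//B3LYP-D3(BJ)/def2-SVP the barrier, counted from the reactant at its lowest located minimum, rises by 6.9 kcal/mol; both barriers are in electronic energy in the gas phase.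

One functional remains: what does it give? Here the step has a barrier of 46.0 kcal/mol in electronic energy above the reactant at its lowest located minimum at ωB97M-V/def2-TZVP//B3LYP-D3(BJ)/def2-SVP in the gas phase. Reactant and product come out with a 0.0 kcal/mol reaction energy in electronic energy between the reactant and the product, each at its lowest located minimum at ωB97M-V/def2-TZVP//B3LYP-D3(BJ)/def2-SVP in the gas phase. From B3LYP-D3(BJ)/def2-SVP to ωB97M-V/def2-TZVP//B3LYP-D3(BJ)/def2-SVP the barrier, counted from the reactant at its lowest located minimum, rises by 6.5 kcal/mol; both barriers are in electronic energy in the gas phase.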